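`C[C:7](C)=[CH:1]O.N=[C:2]=[O:5]`

Two methyl groups sit on C7, and a hydroxyl group and a hydrogen sit on C1, at the two ends of the carbon-carbon double bond of the enol `CC(C)=CO`, whose partner is isocyanic acid, `N=C=O`, in the reaction `C[C:7](C)=[CH:1]O.N=[C:2]=[O:5]>>[H]/N=[C:2]1/[O:5][C@@H:1](O)[C:7]1(C)C`. The class of this step gathers steps that start from two molecules, drawn from a public data set and recomputed alike, in each of which, as here, a carbon-carbon bond forms, a carbon-oxygen bond forms, a carbon-carbon double bond becomes a single bond and a carbon-oxygen double bond becomes a single bond. The sorting looks at the changing bonds and at which of them share an atom, at nothing beyond in the molecules; the members hold up to 10 non-hydrogen atoms. In isocyanic acid, C2 stands between O5 and a nitrogen that carries a hydrogen, with a double bond to each. The new bond C7-C2 joins the carbon with the two methyl groups to that central carbon, and the new bond C1-O5 joins the carbon with the hydroxyl group to the oxygen of isocyanic acid. C7-C1 drops to a single bond, and C2-O5 drops to a single bond. At the transition state, C7, C2, O5 and C1 form a ring of four atoms. New in the product `[H]/N=[C:2]1/[O:5][C@@H:1](O)[C:7]1(C)C` is a four-membered ring with one oxygen: C7 now bears two methyl groups and two ring bonds, C2 bears an imine nitrogen outside the ring, and C1, drawn as a single stereocentre, bears the hydroxyl group, a hydrogen and the ring oxygen. Both barriers are electronic energies in the gas phase, counted from the separated molecules, on geometries from B3LYP-D3(BJ)/def2-SVP. This step's barrier reads 37.7 kcal/mol at B3LYP-D3(BJ)/def2-SVP and 40.5 kcal/mol at ωB97M-V/def2-TZVP, a move by +2.8 kcal/mol. In its class, 193 steps computed alike, the same change comes to +1.0 kcal/mol in the median and to between -0.5 kcal/mol and +3.1 kcal/mol in eight of ten: this step lies inside that span. Here the allowance outweighs the class's median move, +1.0 kcal/mol; take the barrier at B3LYP-D3(BJ)/def2-SVP of a next step computed alike and add the median of its class; the barrier at ωB97M-V/def2-TZVP should lie within 2.1 kcal/mol of that: the sum lay that near in eight of ten or more of the steps counted. If nothing is added, this step's barrier at B3LYP-D3(BJ)/def2-SVP is 2.8 kcal/mol off the one at ωB97M-V/def2-TZVP; the sum with the median, 38.7 kcal/mol, is 1.8 kcal/mol off, within the allowance. The 193 steps counted include this step.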